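Bonds to make and bonds to give up, read off `[N-:2]=[N+:8]=[O:3].CCOC(=O)[C:1]1=[CH:4]CCCC1>>CCOC(=O)[C@:1]12CCCC[C@H:4]1[O:3][N:8]=[N:2]2`: O3-C4 forms, N2-C1 forms, O3-N8 drops to a single bond, and C4-C1 drops to a single bond. As drawn, from left to right, this step is a 1,3-dipolar cycloaddition of nitrous oxide to an alkene. Nitrous oxide, `[N-:2]=[N+:8]=[O:3]`, is a chain of three atoms with N8 in the middle: N2 at one end carries the formal negative charge, N8 carries the formal positive charge, and O3 stands at the other end. The alkene, `CCOC(=O)[C:1]1=[CH:4]CCCC1`, is a six-membered carbon ring with its double bond between C1 and C4. C1 bears the ethyl ester group and C4 bears one hydrogen. In the product, `CCOC(=O)[C@:1]12CCCC[C@H:4]1[O:3][N:8]=[N:2]2`, a new five-membered ring of C1, C4, O3, N8 and N2 is fused to the carbon ring along C1-C4. C1 now bears N2 next to its ester group, C4 bears O3 next to its hydrogen, and the formal charges are gone. Gas phase, electronic energies, barriers from the separated molecules; the geometries come from B3LYP-D3(BJ)/def2-SVP. The barrier of this step: 31.6 kcal/mol at B3LYP/def2-SVP; 24.9 kcal/mol at B3LYP-D3(BJ)/def2-SVP; the move, -6.7 kcal/mol. For that change the class's median is -5.6 kcal/mol over 284 steps computed alike; eight of ten lie between -6.5 kcal/mol and -4.7 kcal/mol; this step lies under the lower end of that span. On a next step computed alike the B3LYP/def2-SVP barrier and the class's median together estimate the barrier that B3LYP-D3(BJ)/def2-SVP would give, allowance 0.9 kcal/mol: eight of ten or more of the steps counted came within the allowance. This step's own two misses: 6.7 kcal/mol with nothing added, 1.1 kcal/mol with the median added (26.0 kcal/mol against 24.9 kcal/mol); the second is outside the allowance. The 284 steps counted include this step.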